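In `C/[C:6](=[CH:3]/[C:5](c1ccoc1)=[O:8])[O:9][SiH:7](C)C>>C[C:6](/[CH:3]=[C:5](/c1ccoc1)[O:8][SiH:7](C)C)=[O:9]`, the bond to be made is O8-Si7 and the bond to be broken is O9-Si7.

As drawn, from left to right, this step is a 1,5-shift of a silyl group between the two oxygens of a silyl enol ether of a 1,3-dicarbonyl compound.

What is the reactant? Its chain starts at a methyl group on C6. C6 also carries O9, and a double bond joins it to C3. C3 bears one hydrogen and links C6 to C5. C5 is a ketone carbon: O8 is double-bonded to it, and it also bears a furan ring. Five atoms, O9, C6, C3, C5 and O8, form an unbroken chain between the two oxygens. O9 holds the silicon, so O8 is the free carbonyl oxygen of the reactant.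

What sits on the silicon? Si7 bears two methyl groups and one hydrogen besides O9. The silicon atom is bonded to one oxygen on each side of the reaction.

What else stands at the reacting atoms? The furan ring has five ring atoms, one of them oxygen. It is joined to C5 through a ring carbon that has no bond to the ring oxygen. As drawn, the furan ring, the methyl group on C6 and the three groups on Si7 keep all their bonds.

What is new in the product? C5-C3 rises to a double bond and O8-C5 drops to a single bond, which leaves C5 bearing the furan ring and the silylated O8. C3-C6 drops to a single bond and C6-O9 rises to a double bond, which leaves C6 as a ketone carbon bearing the methyl group. C3 keeps its one hydrogen.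

Barriers from the reactant at its lowest located minimum, in electronic energy, in the gas phase, on geometries optimised at B3LYP-D3(BJ)/def2-SVP.

+0.4 kcal/mol: by so much this step's barrier moves from B3LYP-D3(BJ)/def2-SVP, 6.3 kcal/mol, to B3LYP-D3(BJ)/def2-TZVP, 6.7 kcal/mol.

The class's own record, 96 steps computed alike: a median move of +0.7 kcal/mol, eight of ten from +0.2 kcal/mol to +1.4 kcal/mol: this step lies inside that span.

The barrier at B3LYP-D3(BJ)/def2-SVP with the class's median added came within 0.7 kcal/mol of the barrier at B3LYP-D3(BJ)/def2-TZVP in eight of ten or more of these steps: allow for as much on a next step of the class.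

For this step the sum is 7.0 kcal/mol and the barrier at B3LYP-D3(BJ)/def2-TZVP 6.7 kcal/mol: 0.3 kcal/mol apart, within the allowance; with nothing added the two barriers lie 0.4 kcal/mol apart; this step is itself among the 96 steps counted.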